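Notes to self on one step, starting from the drawing: `C[Se:7]c1ccco1.Clc1ccc([C:8](=[O:1])[O:6][OH:5])cc1>>C[Se@@:7](c1ccco1)=[O:5].Clc1ccc([C:8]([OH:1])=[O:6])cc1`. Se7 carries a methyl group and a furan ring, and on the left it has no oxygen attached. In the other partner, O5 holds H5 and is bonded to O6. O6 is bonded to C8, and C8 holds the doubly bonded O1 and the chlorophenyl ring. Reading across the arrow, Se7-O5 is a new bond, O5-O6 breaks, O5-H5 breaks and H5-O1 forms. Two bonds form and two break. On the carbon side, O6-C8 rises to a double bond and C8-O1 drops to a single bond, so the acid on the right has the former H5 on O1 and O6 as its carbonyl oxygen.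

The step drawn here, read from left to right, is an oxidation of a selenide to the selenoxide by a peracid.

How high is the barrier for this set of bond changes? What is the reaction energy? And how far do those two numbers differ from one level to the next?

The saddle point and the minima on both sides were optimised at B3LYP-D3(BJ)/def2-SVP, and each other level here is a single point on those structures. The level is B3LYP-D3(BJ)/def2-SVP in the gas phase and the energies are given in electronic energy, unless something else is named; a barrier is counted from the complex of the two partners. For this step the calculation finds a 13.9 kcal/mol barrier in electronic energy above the complex of the two partners at B3LYP-D3(BJ)/def2-SVP in the gas phase. The overall step comes with a reaction energy in electronic energy between the minima at the two ends of the path at B3LYP-D3(BJ)/def2-SVP in the gas phase that comes to -34.6 kcal/mol.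

Basis set comes first, with the functional kept. This single point gives the step a 10.6 kcal/mol barrier in electronic energy above the complex of the two partners at B3LYP-D3(BJ)/def2-TZVP//B3LYP-D3(BJ)/def2-SVP in the gas phase. The overall step now has a reaction energy in electronic energy between the minima at the two ends of the path at B3LYP-D3(BJ)/def2-TZVP//B3LYP-D3(BJ)/def2-SVP in the gas phase that comes to -39.4 kcal/mol. Going from B3LYP-D3(BJ)/def2-SVP to B3LYP-D3(BJ)/def2-TZVP//B3LYP-D3(BJ)/def2-SVP, in electronic energy in the gas phase, lowers the barrier, counted from the complex of the two partners, by 3.3 kcal/mol.

Now swap the functional and keep the basis set of the geometry's own level. That single point has a 16.4 kcal/mol barrier in electronic energy above the complex of the two partners at PBE0-D3(BJ)/def2-SVP//B3LYP-D3(BJ)/def2-SVP in the gas phase. The two ends of the path are separated by a reaction energy in electronic energy between the minima at the two ends of the path at PBE0-D3(BJ)/def2-SVP//B3LYP-D3(BJ)/def2-SVP in the gas phase that comes to -34.9 kcal/mol. Going from B3LYP-D3(BJ)/def2-SVP to PBE0-D3(BJ)/def2-SVP//B3LYP-D3(BJ)/def2-SVP, in electronic energy in the gas phase, raises the barrier, counted from the complex of the two partners, by 2.5 kcal/mol.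

Two levels remain, and each differs from the geometry's own level in functional and in basis set. The first of them has a 25.4 kcal/mol barrier in electronic energy above the complex of the two partners at M06-2X/6-31G(d)//B3LYP-D3(BJ)/def2-SVP in the gas phase. Its single point on the two minima yields a reaction energy in electronic energy between the minima at the two ends of the path at M06-2X/6-31G(d)//B3LYP-D3(BJ)/def2-SVP in the gas phase that comes to -29.5 kcal/mol. Going from B3LYP-D3(BJ)/def2-SVP to M06-2X/6-31G(d)//B3LYP-D3(BJ)/def2-SVP, in electronic energy in the gas phase, raises the barrier, counted from the complex of the two partners, by 11.5 kcal/mol.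

The second has a 21.5 kcal/mol barrier in electronic energy above the complex of the two partners at ωB97M-V/def2-TZVP//B3LYP-D3(BJ)/def2-SVP in the gas phase. For the two minima it yields a reaction energy in electronic energy between the minima at the two ends of the path at ωB97M-V/def2-TZVP//B3LYP-D3(BJ)/def2-SVP in the gas phase that comes to -37.1 kcal/mol. Going from B3LYP-D3(BJ)/def2-SVP to ωB97M-V/def2-TZVP//B3LYP-D3(BJ)/def2-SVP, in electronic energy in the gas phase, raises the barrier, counted from the complex of the two partners, by 7.6 kcal/mol.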